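Bonds to make and break, read off `COC(=O)[C:3](C#N)=[N+:2]=[N-:6].O=[N+]([O-])[CH:4]=[CH2:9]>>COC(=O)[C@:3]1(C#N)[N:2]=[N:6][C@@H:4]([N+](=O)[O-])[CH2:9]1`: C3-C9 and N6-C4 are the new ones, C3-N2 drops to a single bond, and C9-C4 drops to a single bond. The step drawn here, read from left to right, is a 1,3-dipolar cycloaddition of a diazo compound to an alkene.

Left side, first molecule: the diazo compound `COC(=O)[C:3](C#N)=[N+:2]=[N-:6]`. C3 is the diazo carbon, and it carries a methyl ester group and a cyano group beside N2, with N6 at the end of the chain. N2 has a formal plus charge and N6 a formal minus charge. Left side, second molecule: nitroethene, `[CH2:9]=[CH:4][N+](=O)[O-]`. C4 holds the nitro group and one hydrogen, and C9 is the methylene end of the double bond to C4.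

Right side: one molecule, `COC(=O)[C@@:3]1(C#N)[CH2:9][C@H:4]([N+](=O)[O-])[N:6]=[N:2]1`, a five-membered ring running C3, N2, N6, C4, C9 and back to C3. N2 and N6 are joined by a double bond there and have no formal charge. The ester and cyano groups share C3, while the nitro group and a hydrogen share C4. Each of these two carbons is a stereocentre, drawn with one definite configuration.

The geometries come from B3LYP-D3(BJ)/def2-SVP and stay the same at both levels; reaction energies are differences between the separate, relaxed molecules of the two sides; the comparison is of electronic energies in the gas phase. This step's reaction energy reads -13.1 kcal/mol at B3LYP/def2-SVP and -20.2 kcal/mol at B3LYP-D3(BJ)/def2-SVP; the shift is -7.1 kcal/mol. For this class (719 counted steps), the median shift is -7.8 kcal/mol, with eight of ten between -9.7 kcal/mol and -6.3 kcal/mol; this step, one of those counted, lies inside that span. For a further step in this class, take 7.8 kcal/mol off its reaction energy at B3LYP/def2-SVP to estimate the one at B3LYP-D3(BJ)/def2-SVP, give or take 1.9 kcal/mol, that span's farthest reach from its median; such a margin covers the move from one level to the other and says nothing of the error left at the second. For this step the rule yields -13.1 kcal/mol less 7.8 kcal/mol, that is -20.9 kcal/mol; the calculation at B3LYP-D3(BJ)/def2-SVP has -20.2 kcal/mol; 0.7 kcal/mol apart, inside the margin.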